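Read the groups at the reacting atoms straight off `COc1ccc([C:4]#[N+:1][CH2-:8])cc1.CO[CH:2]=[CH2:7]>>COc1ccc([C:4]2=[N:1][CH2:8][C@@H:2](OC)[CH2:7]2)cc1`. C4 carries a benzene ring, and that ring has a methoxy group para to C4. N1 stands between C4 and C8, and C8 is a methylene end with two hydrogens. In the alkene, C2 carries a methoxy group and one hydrogen, and C7 is a terminal methylene with two hydrogens. As drawn, from left to right, this step is a 1,3-dipolar cycloaddition of a nitrile ylide to an alkene.

The nitrile ylide, `[CH2-:8][N+:1]#[C:4]c1ccc(OC)cc1`, is drawn with a triple bond between C4 and N1, a positive formal charge on N1 and a negative formal charge on C8. The three atoms C4, N1 and C8 form the unit that reacts at its two ends, C4 and C8. The alkene, `[CH2:7]=[CH:2]OC`, is methyl vinyl ether, with a double bond between C2 and C7 and its oxygen on C2.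

Two bonds form in this step. C4-C7 joins the ylide carbon that carries the benzene ring to the terminal methylene of the alkene. C8-C2 joins the methylene end of the ylide to the alkene carbon that carries the methoxy group. C7-C2 drops to a single bond. Each end of the ylide unit thus takes one end of the alkene, and no atom or group leaves.

The product, `COc1ccc([C:4]2=[N:1][CH2:8][C@@H:2](OC)[CH2:7]2)cc1`, holds a new ring of five atoms: C4, N1, C8, C2 and C7. A double bond joins C4 and N1, and neither atom carries a formal charge. C4 bears the benzene ring and C7, and C2 is a stereocentre that bears the methoxy group, one hydrogen, C7 and C8.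

Gas phase, electronic energies, barriers from the separated molecules; the geometries come from B3LYP-D3(BJ)/def2-SVP. From B3LYP/def2-SVP to B3LYP-D3(BJ)/def2-SVP this step's barrier goes from 15.0 kcal/mol to 8.2 kcal/mol: by -6.8 kcal/mol. Over 102 steps of the class, computed alike, that change has a median of -7.1 kcal/mol; its middle eight tenths run from -8.1 kcal/mol to -6.3 kcal/mol: this step lies inside that span. What to allow for on a next step of this class computed alike: 1.0 kcal/mol around the barrier at B3LYP/def2-SVP with the class's median added, as in eight of ten or more of these steps. For this step the sum is 7.9 kcal/mol and the barrier at B3LYP-D3(BJ)/def2-SVP 8.2 kcal/mol: 0.3 kcal/mol apart, within the allowance.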